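In `C/[N:5]=[CH:9]/[C:2](Br)=[N+:3]=[N-:6]>>C[n:5]1[cH:9][c:2](Br)[n:3][n:6]1`, a methyl group sits on the imine nitrogen N5 and a hydrogen on the imine carbon C9. C2, bonded to C9, carries a bromine atom and the diazo group, whose terminal nitrogen N6 has the formal negative charge and whose inner nitrogen N3 has the formal positive charge. The step drawn here, read from left to right, is a ring closure of an alpha-diazoimine to a 1,2,3-triazole. The atoms N5, C9, C2, N3 and N6 form an open chain in `C/[N:5]=[CH:9]/[C:2](Br)=[N+:3]=[N-:6]`, with N5 and N6 at its two ends. One bond forms, N5-N6, between those ends. N5-C9 and C2-N3 each drop to a single bond, and C9-C2 rises to a double bond. The product `C[n:5]1[cH:9][c:2](Br)[n:3][n:6]1` has a new ring of five atoms and no formal charges. N5 now bears the methyl group, C9 and N6, each by a single bond, and N6 has N3 and N5 as its neighbours. Gas phase, electronic energies, barriers from the reactant at its lowest located minimum; the geometries come from B3LYP-D3(BJ)/def2-SVP. This step's barrier reads 8.3 kcal/mol at B3LYP/def2-SVP and 7.8 kcal/mol at B3LYP-D3(BJ)/def2-SVP, a move by -0.5 kcal/mol. That move has a median of -0.6 kcal/mol in its class (80 steps computed alike) and runs from -1.1 kcal/mol to +0.1 kcal/mol in eight of ten: this step lies inside that span. The class's median move, -0.6 kcal/mol, is smaller than the allowance, so it is the allowance that counts; for a next step computed alike expect the barrier at B3LYP-D3(BJ)/def2-SVP within 0.7 kcal/mol of its barrier at B3LYP/def2-SVP plus the class's median: in the class itself that held for eight of ten or more of the steps. If nothing is added, this step's barrier at B3LYP/def2-SVP is 0.5 kcal/mol off the one at B3LYP-D3(BJ)/def2-SVP; with the median added the sum reads 7.7 kcal/mol and misses by 0.1 kcal/mol: within the allowance. This step is one of the 80 steps counted.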